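Let us start with what stands on the board. The reactant `N[c:2]1[cH:3][n:8][cH:5][n:7][c:6]1O` is a six-membered ring with two ring nitrogens, N7 and N8. C2 carries an amino group and C6, its neighbour, carries a hydroxyl group. C3 and C5 each bear a hydrogen, and C5 sits between the two nitrogens. The product `N[C:2]12[N:7]3[CH:5]([N:8]=[CH:3]1)[C:6]32O` keeps all these substituents where they are. Two bonds are new: C6-C5 forms, and C2-N7 forms. Both connect atoms that stand across from one another within the chain C2, C6, N7, C5, so small rings appear inside what used to be one ring. The drawn product keeps one double bond in the skeleton, the one from C3 to N8.

What would one say from the drawings alone? The forecaster reasoned that the flat ring gives up all of its special stabilisation when it closes across itself. It reasoned further that small rings with poor angles must be built, and that C2 and C6 must become tetrahedral while they keep their substituents. In the forecaster's view nothing on the ring would pay this back, so a very costly climb was expected. The forecaster concluded that the saddle point would come late. For the sequence, the forecaster argued that the lone pair on N7 could reach C2 with help from the amino group there. It reasoned that a carbon-nitrogen bond is intrinsically the shorter kind, so that this contact should close ahead of the other one. C6-C5 was expected to come as a second movement, giving one saddle point but two recognisable stages.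

Now we walk the path. A word on conventions: energies are given in electronic energy at B3LYP-D3(BJ)/def2-SVP in the gas phase, unless something else is named, and a barrier is counted from the minimum at the reactant end of the path. Also, the charges are IAO charges and the bond orders are of Wiberg's kind, in the IAO basis.

We want a look at the two new contacts close to the top of the profile. There we find that at 49% of the stretch of the path in which the bonds change the electronic energy at B3LYP-D3(BJ)/def2-SVP in the gas phase is 94.4 kcal/mol above the minimum at the reactant end of the path, with C6-C5 at 1.57 Å (bond order 0.77), C2-N7 at 2.24 Å (0.30). Where exactly is the top? The path itself has a barrier in electronic energy above the minimum at the reactant end of the path at B3LYP-D3(BJ)/def2-SVP in the gas phase that comes to 95.0 kcal/mol. Beside it, on the same geometries, stands a barrier in electronic energy above the minimum at the reactant end of the path at ωB97M-V/def2-TZVP//B3LYP-D3(BJ)/def2-SVP in the gas phase that comes to 93.5 kcal/mol. On the height, then, the blind forecast of 95.0 kcal/mol for the barrier in electronic energy above the minimum at the reactant end of the path at B3LYP-D3(BJ)/def2-SVP in the gas phase is exactly the calculated value and counts as a hit.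

The location of the saddle point is the next question. The blind forecast that the transition state would be late does not hold: judged by how far the bond changes have come, the transition state is central.

What remains is to see where the two contacts stand at the product end of the stretch, with our eyes on the carbon-nitrogen distance in particular. In the calculation, at 100% of the stretch of the path in which the bonds change the electronic energy at B3LYP-D3(BJ)/def2-SVP in the gas phase is 85.3 kcal/mol above the minimum at the reactant end of the path, with C6-C5 at 1.50 Å (bond order 0.90), C2-N7 at 1.65 Å (0.73).

Which of the two bonds moves ahead of the other? As for the sequence, the blind forecast that C2-N7 would change before C6-C5 along the path does not hold: along the path C2-N7 lags behind C6-C5.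

And does the profile split into separate movements? Regarding the shape of the path, the forecast that the path would run in two stages does not hold: the path runs in one stage.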